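The ring of atoms in which the bonds change is the natural place to begin this case, and it can be read from the reaction as drawn: `c1csc([C:2]#[N+:5][O-:8])c1.CC(=O)[C:9](C)=[CH2:1]>>CC(=O)[C@:9]1(C)[O:8][N:5]=[C:2](c2cccs2)[CH2:1]1`. As drawn, from left to right, this step is a 1,3-dipolar cycloaddition of a nitrile oxide to an alkene.

One reactant, `[O-:8][N+:5]#[C:2]c1cccs1`, supplies C2, N5 and O8 in a row, with a thiophene ring on C2, a formal positive charge on N5 and a formal negative charge on O8. The other, `[CH2:1]=[C:9](C)C(C)=O`, supplies C1 and C9: C1 is the methylene end of the double bond, and C9 carries a methyl group and an acetyl group. The drawn product, `CC(=O)[C@@:9]1(C)[CH2:1][C:2](c2cccs2)=[N:5][O:8]1`, holds all five of these atoms in one ring, running C2, N5, O8, C9, C1 and back to C2. Two bonds form: C2-C1 closes one side of that ring and O8-C9 closes the other. C1-C9 drops to a single bond. C2-N5, drawn triple on the left, is drawn double on the right, and O8 ends up bonded to both N5 and C9. The acetyl group stays outside the ring; at the transition state its carbonyl group stands s-cis, with its oxygen on the same side of its bond to C9 as the double bond C1-C9.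

What the drawing leaves open concerns the path: how high it climbs, where its highest point lies, and how the two new bonds share the change. In what follows, energies are given in electronic energy at B3LYP-D3(BJ)/def2-SVP in the gas phase and a barrier is counted from the complex of the two partners, unless something else is named. Throughout, charges are IAO charges and bond orders are Wiberg bond orders in the IAO basis.

The distances to watch are C2-C1 and O8-C9: at 1% of the stretch of the path in which the bonds change, the electronic energy at B3LYP-D3(BJ)/def2-SVP in the gas phase is 10.3 kcal/mol above the complex of the two partners, with C2-C1 at 2.55 Å (bond order 0.06), O8-C9 at 2.69 Å (0.04).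

Where does the transition state lie? The transition state is reached at 28% of the stretch of the path in which the bonds change.

How high is it? The calculation gives a barrier that comes to 15.2 kcal/mol above the complex of the two partners, in electronic energy at B3LYP-D3(BJ)/def2-SVP in the gas phase. Beside this stands a barrier that comes to 16.8 kcal/mol above the complex of the two partners, in electronic energy at ωB97M-V/def2-TZVP//B3LYP-D3(BJ)/def2-SVP in the gas phase.

How far have the two forming bonds come there? At the transition state the two forming bonds stand, on average, at 24% of their change in bond order; under 40% counts as early and over 60% as late, so it is early; the per cent of the stretch measures something else, the place on the way.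

And do C2-C1 and O8-C9 change together or one after the other? Along the path O8-C9 lags behind C2-C1. In the computed path, C2-C1 reaches half of its change at 39% of the stretch of the path in which the bonds change, and O8-C9 reaches half of its change at 60% of that stretch. The path runs in one stage.

The same two distances, C2-C1 and O8-C9, are the ones to read again: at 74% of the stretch of the path in which the bonds change, the electronic energy at B3LYP-D3(BJ)/def2-SVP in the gas phase is 10.7 kcal/mol below the complex of the two partners, with C2-C1 at 1.60 Å (bond order 0.91), O8-C9 at 1.97 Å (0.57). The path goes on beyond the point at 74% of that stretch: the energy there is still 24.1 kcal/mol above the minimum at the product end of the path. The whole step carries a reaction energy of -34.8 kcal/mol between the minima at the two ends of the path, in electronic energy at B3LYP-D3(BJ)/def2-SVP in the gas phase. B3LYP-D3(BJ)/def2-SVP puts this step's reaction energy too high: on the same geometries ωB97M-V/def2-TZVP gives -46.1 kcal/mol.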